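`Fc1cc(F)cc(-c2cccc[c:3]2[N+:2]#[C-:8])c1`

Let us begin with what stands around the reacting atoms. C3 is a carbon of a six-membered ring, and it carries N2, the nitrogen of the isocyanide group. N2 is triply bonded to C8, the terminal carbon, which bears nothing else. As drawn, N2 has a formal positive charge and C8 a formal negative charge. The ring carbon next to C3 holds a second six-membered ring, a phenyl ring with two fluorines on it.

Here is the whole change on the board: `Fc1cc(F)cc(-c2cccc[c:3]2[N+:2]#[C-:8])c1>>Fc1cc(F)cc(-c2cccc[c:3]2[C:8]#[N:2])c1`.

As drawn, from left to right, this step is a rearrangement of an isocyanide to a nitrile.

Let us count what has to happen. The C3-C8 bond forms and the C3-N2 bond breaks, and these are the only two bonds on our list. N2 and C8 stay joined on both sides of the arrow, so the two-atom unit turns end for end on the ring carbon.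

What should we look for from the structures alone? The forecaster reasoned that C3 would have to detach from N2 while it bonds to C8. It concluded that this shift should be the source of the barrier. The forecaster thought the difluorophenyl ring would withdraw electrons slightly from C3, and that this would make the climb a touch harder. The forecaster pictured C3 roughly midway between N2 and C8 at the saddle point, with both bonds stretched. It expected C3-N2 to be further along than C3-C8, with the breaking bond having lost more of its order than the forming bond had gained.

Now we move to the saddle point and ask how long the two bonds are. The optimised structure has 1.64 Å for C3-C8 and 1.79 Å for C3-N2 at the transition state. For scale, the ends of the path carry a C3-N2 distance of 1.38 Å at the reactant end of the path and a C3-C8 distance of 1.44 Å at the product end of the path. The blind forecast of 1.90 Å for C3-C8 at the transition state is 0.26 Å longer than the calculated value. On the breaking bond, the forecast of 1.85 Å for C3-N2 is 0.06 Å longer than the calculated value and counts as a hit.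

How far has each bond come? To answer that we need a measure of bonding: the bond orders are of Wiberg's kind, in the IAO basis and the charges are IAO charges, at B3LYP-D3(BJ)/def2-SVP. At the saddle point the calculation has a C3-C8 bond order of 0.69 at the transition state and a C3-N2 bond order of 0.45. C3-C8 stands at 62% of its change in bond order, and C3-N2 stands at 59% of its change in bond order. On average the two forming and breaking bonds stand at 61% of their change in bond order. The transition state is late. The two bonds share a synchronicity of 0.97 at the transition state. Along the path the bonds change in one stage. The blind forecast that C3-N2 would be further along than C3-C8 at the transition state stays open: the calculation does not settle it.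

How high is the climb to this point? Barriers are counted from the reactant at its lowest located minimum; unless something else is named they are given in enthalpy, in the gas phase, at PBE0-D3(BJ)/def2-TZVP//B3LYP-D3(BJ)/def2-SVP. The computed step has a barrier of 36.2 kcal/mol in enthalpy above the reactant at its lowest located minimum at PBE0-D3(BJ)/def2-TZVP//B3LYP-D3(BJ)/def2-SVP in the gas phase. The blind forecast of 38.0 kcal/mol for the barrier in enthalpy above the reactant at its lowest located minimum at PBE0-D3(BJ)/def2-TZVP//B3LYP-D3(BJ)/def2-SVP in the gas phase lies 1.8 kcal/mol over the calculated value and counts as a hit.

Where does the step end? Between the isocyanide and the nitrile the calculation places a -21.2 kcal/mol reaction energy in enthalpy between the separate, relaxed molecules of the two sides at PBE0-D3(BJ)/def2-TZVP//B3LYP-D3(BJ)/def2-SVP in the gas phase.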